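Notes to self on the azide plus alkene step, `Clc1cccc([N:9]=[N+:8]=[N-:3])c1.C[C:5](C)=[CH2:6]>>C[C:5]1(C)[N:9](c2cccc(Cl)c2)[N:8]=[N:3][CH2:6]1`.

Start with what sits where. In `Clc1cccc([N:9]=[N+:8]=[N-:3])c1` the inner nitrogen N9 carries the chlorophenyl ring, with the chlorine meta to the azide. N8 is the middle nitrogen with the formal positive charge, and N3 is the terminal one with the formal negative charge. In `C[C:5](C)=[CH2:6]` C5 carries both methyl groups, while C6 is a plain methylene end with nothing but hydrogens on it.

Two bonds are new in the product `C[C:5]1(C)[N:9](c2cccc(Cl)c2)[N:8]=[N:3][CH2:6]1`: N9-C5 forms and N3-C6 forms. That puts the aryl-bearing nitrogen on the dimethyl carbon and the terminal nitrogen on the methylene carbon. C5-C6 drops to a single bond, and so does N8-N9. At the saddle point the reacting atoms N9, N8, N3, C6 and C5 make a ring of five atoms.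

All structures here, the saddle point and the minima on both sides, were optimised at B3LYP-D3(BJ)/def2-SVP in the gas phase. Every other level is a single point on those structures. Convention for the energies: barriers are counted from the separated molecules; unless something else is named they are given in electronic energy, in the gas phase, at B3LYP-D3(BJ)/def2-SVP.

Questions to keep open. How high is the barrier at the level of the geometries? What does each of the other levels do to it?

Shifts come ahead of the absolute values, going through the levels by name. For the version of the geometry level that lacks its dispersion term, in electronic energy in the gas phase, the change from B3LYP-D3(BJ)/def2-SVP to B3LYP/def2-SVP//B3LYP-D3(BJ)/def2-SVP raises the barrier, counted from the separated molecules, by 8.1 kcal/mol. With the Pople-type basis set, in electronic energy in the gas phase, the change from B3LYP-D3(BJ)/def2-SVP to B3LYP/6-31G(d)//B3LYP-D3(BJ)/def2-SVP raises the barrier, counted from the separated molecules, by 6.2 kcal/mol (this shift includes the effect of dropping the dispersion correction). Next in the list, in electronic energy in the gas phase, the change from B3LYP-D3(BJ)/def2-SVP to PBE0-D3(BJ)/def2-SVP//B3LYP-D3(BJ)/def2-SVP moves the barrier, counted from the separated molecules, by 0.2 kcal/mol, which counts as about the same. For the range-separated entry, in electronic energy in the gas phase, the change from B3LYP-D3(BJ)/def2-SVP to ωB97X-D/6-311+G(d,p)//B3LYP-D3(BJ)/def2-SVP raises the barrier, counted from the separated molecules, by 5.0 kcal/mol. Finally, in electronic energy in the gas phase, the change from B3LYP-D3(BJ)/def2-SVP to M06-2X/def2-TZVP//B3LYP-D3(BJ)/def2-SVP raises the barrier, counted from the separated molecules, by 9.4 kcal/mol.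

Now the barriers themselves, in that order of levels. The starting value is a barrier in electronic energy above the separated molecules at B3LYP-D3(BJ)/def2-SVP in the gas phase that comes to 13.0 kcal/mol. The single points then give a barrier in electronic energy above the separated molecules at B3LYP/def2-SVP//B3LYP-D3(BJ)/def2-SVP in the gas phase that comes to 21.1 kcal/mol. After that comes a barrier in electronic energy above the separated molecules at B3LYP/6-31G(d)//B3LYP-D3(BJ)/def2-SVP in the gas phase that comes to 19.2 kcal/mol. The next entry is a barrier in electronic energy above the separated molecules at PBE0-D3(BJ)/def2-SVP//B3LYP-D3(BJ)/def2-SVP in the gas phase that comes to 13.1 kcal/mol. Then I have a barrier in electronic energy above the separated molecules at ωB97X-D/6-311+G(d,p)//B3LYP-D3(BJ)/def2-SVP in the gas phase that comes to 18.0 kcal/mol. The list of barriers ends with a barrier in electronic energy above the separated molecules at M06-2X/def2-TZVP//B3LYP-D3(BJ)/def2-SVP in the gas phase that comes to 22.3 kcal/mol.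

Reaction energies get their own paragraph, and I note only two of them. For the level of the geometries the calculation finds a reaction energy in electronic energy between the separate, relaxed molecules of the two sides at B3LYP-D3(BJ)/def2-SVP in the gas phase that comes to -26.0 kcal/mol. The other one I want at hand is a reaction energy in electronic energy between the separate, relaxed molecules of the two sides at M06-2X/def2-TZVP//B3LYP-D3(BJ)/def2-SVP in the gas phase that comes to -25.4 kcal/mol.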